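`C[C:9]1=[CH:7][CH:5]([OH:4])[CH:1]2C[C:8]12C>>C[C:9]1=[C:8](C)C[CH:1]([OH:4])[CH:5]=[CH:7]1`

As drawn, the reactant is a five-membered ring with one double bond and a hydroxyl group, fused to a three-membered ring. The product is a six-membered ring with two double bonds. C1-O4 forms, while C1-C8 and C5-O4 break.

The Wiberg bond orders (IAO basis, at B3LYP-D3(BJ)/def2-SVP) of the bonds that change, each at the reactant end of the path, at the transition state and at the product end: C1-O4 0.03, 0.40, 0.97; C1-C8 0.94, 0.31, 0.00; C5-O4 0.96, 0.57, 0.03; C8-C9 0.99, 1.40, 1.75; C9-C7 1.86, 1.34, 1.08; C5-C7 1.00, 1.32, 1.86.

C1-C8 is the edge that the two rings of the reactant share, and C1-O4 ties the hydroxyl oxygen to its new carbon. In the calculation, among the bonds that form or break the one furthest along at the transition state is C1-C8, which breaks, at 67% of its change in bond order; the one least far along is C1-O4, which forms, at 40%.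

Atom by atom, the IAO charge, at B3LYP-D3(BJ)/def2-SVP, in e at the reactant end of the path, the transition state, the product end: C1 -0.15, 0.05, 0.11; C8 0.02, -0.11, 0.01; C9 0.02, 0.06, -0.02; C7 -0.17, -0.33, -0.15; C5 0.10, 0.05, -0.16; O4 -0.54, -0.51, -0.54.

C7 is the ring carbon with one hydrogen between C9 and C5. C8 is the ring-fusion carbon that bears a methyl group. For these two atoms, of the three places it is at the transition state that C7 is most negative: by 0.16 e against the reactant end of the path, by 0.18 e against the product end; of the three places it is at the transition state that C8 is most negative: by 0.13 e against the reactant end of the path, by 0.12 e against the product end.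

Both atoms lie in the ring of six reacting atoms at the transition state, and the two largest shifts toward negative charge among the labelled atoms on the way to the transition state are C7's and C8's: 0.16 e and 0.13 e.

C1 is the other ring-fusion carbon, next to the carbon that holds the hydroxyl group in the reactant. Computed for this side of the ring, the largest shift toward positive charge among the labelled atoms on the way to the transition state is C1's: 0.20 e.

Reactant end of the path, transition state, product end: in that order, the sum of the Wiberg orders of the changing bonds that end at one atom: C7 (C9-C7 and C5-C7): 2.86, 2.66, 2.94, the transition state's the lowest of the three; C8 (C1-C8 and C8-C9): 1.93, 1.71, 1.75, the transition state's neither the lowest nor the highest of the three by as much as 0.10; C1 (C1-O4 and C1-C8): 0.97, 0.71, 0.97, the transition state's the lowest of the three.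

Of every 100 labelled atoms, in the steps computed for this set as this one was, that have two or more changing bonds and are more negative at the transition state than at either end of the path, the sum of these bonds' orders is lowest at the transition state, by 0.10 or more against both ends, in 95, neither lowest nor highest by that much in 5, and highest in 0; C7 is one of the 95 with the lowest sum at the transition state; C8 is one of the 5 in which it is neither.

The passage of the hydroxyl group from C5 to C1 with the opening of the three-membered ring has a barrier in electronic energy above the minimum at the reactant end of the path at ωB97M-V/def2-TZVP//B3LYP-D3(BJ)/def2-SVP in the gas phase that comes to 76.9 kcal/mol.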